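`COC(C)(C)[C:6]#[CH:3].C[BH:8]C>>COC(C)(C)/[CH:6]=[CH:3]/[B:8](C)C`

`CC(C)(F)[C:6]#[CH:3].C[BH:8]C>>CC(C)(F)/[CH:6]=[CH:3]/[B:8](C)C`

One class holds both reactions shown: taken from left to right as drawn, either one is a hydroboration of an alkyne by a free monomeric borane, boron and hydrogen adding to one side over four centres.

Both reactions share their boron partner: B8 carries two methyl groups and the hydrogen H8. Both also share the alkyne end, a terminal carbon C3 triple-bonded to C6, with C6 attached to a carbon that bears two methyl groups and one further group. On the left-hand side of each reaction stand two separate molecules, the alkyne and the borane. On the right-hand side stands one molecule, an alkene in which C3 carries the boron with its two methyl groups and C6 carries the former H8. The right-hand side has two bonds that the left-hand side has not, C3-B8 and C6-H8. The B8-H8 bond is gone, and C3-C6, triple on the left-hand side, is double on the right-hand side; these changes are the same in both reactions. The one group that is changed sits on the carbon attached to C6: in the methoxy member it is a methoxy group, bound through its oxygen, and in the fluoro member it is a fluorine atom. It stands there on both sides of each reaction: one carbon lies between the group and C6, and the group is bonded to no atom whose bonds change.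

Gas phase and electronic energy are common to the four reaction energies; a reaction energy is, for both members, the difference between the separate, relaxed molecules of the two sides, left-hand side subtracted from right-hand side; structures are not part of the comparison: reactants and products are those optimised at B3LYP-D3(BJ)/def2-SVP for both levels; lower means further towards the negative; at 1.0 kcal/mol or less apart, two reaction energies are too close to call.

The methoxy member's reaction energy at B3LYP-D3(BJ)/def2-SVP amounts to -55.2 kcal/mol, the fluoro member's to -57.5 kcal/mol; the fluoro member's reaction energy is the lower of the two, by 2.3 kcal/mol.

At ωB97M-V/def2-TZVP, -51.6 kcal/mol is computed as the reaction energy of the methoxy member, -53.5 kcal/mol as that of the fluoro member; the difference comes to 1.9 kcal/mol, and the lower value belongs to the fluoro member.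

The difference, the fluoro member's reaction energy less the methoxy member's, is itself a reaction energy: that of a formal exchange, the fluoro member's reaction run forwards and the methoxy member's run backwards.

Putting ωB97M-V/def2-TZVP in place of B3LYP-D3(BJ)/def2-SVP shifts the methoxy member's reaction energy by +3.6 kcal/mol and the fluoro member's by +4.0 kcal/mol; the difference was -2.3 kcal/mol and becomes -1.9 kcal/mol: a change of 0.4 kcal/mol.

The count for this class covers 90 pairs built from 68 reactions: the median sizes are 3.6 kcal/mol for the shift of a reaction energy and 0.3 kcal/mol for the change of a difference; in eight pairs out of ten the change stays at 0.6 kcal/mol or less; of 57 pairs with a lower member at B3LYP-D3(BJ)/def2-SVP, that member is still the lower at ωB97M-V/def2-TZVP in 54, the other one in none, and the call is too close in 3; this pair is one of the pairs counted for the class.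

On a further pair from this class, carry the difference at B3LYP-D3(BJ)/def2-SVP over unchanged; eight times out of ten the difference at ωB97M-V/def2-TZVP lies within 0.6 kcal/mol of that; of the 57 ranked pairs the ranking survives in 54; single reaction energies are shifted at least twice as much, 3.6 kcal/mol against 0.3 kcal/mol in the median; agreement between the two settings is counted; the accuracy of either level is a separate matter.

Carried over unchanged, this pair's difference would be off by 0.4 kcal/mol, within the 0.6 kcal/mol allowed; and the fluoro member keeps the lower reaction energy from B3LYP-D3(BJ)/def2-SVP to ωB97M-V/def2-TZVP.

How often such an estimate holds was counted on some computed cases of the class; for further cases it may hold less often.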